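Read off the drawing of `CC(=O)[C:6]#[N+:5][N-:9]C.C[N:2]=[CH2:8]>>CC(=O)[C:6]1=[N:5][N:9](C)[CH2:8][N:2]1C`, an acetyl group sits on C6, and C6 is triply bonded to N5, which bears a formal plus charge. N5 is joined to N9, which bears a formal minus charge and a methyl group. In the imine a methyl group sits on N2, and N2 is doubly bonded to C8, a methylene end that keeps its two hydrogens on both sides of the arrow. As drawn, from left to right, this step is a 1,3-dipolar cycloaddition of a nitrile imine to an imine.

Two bonds form, C6-N2 and N9-C8. The drawn product holds a ring of five atoms: C6, N5, N9, C8 and N2. The acetyl group is still on C6 there, and methyl groups are still on N9 and N2. N2-C8 drops to a single bond, and C6-N5 is drawn double on the right of the arrow. Two things are open: where the transition state lies on the path, and how the changes in the two new bonds are ordered.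

The path can now be followed from the reactant end. Energies are given in electronic energy at B3LYP-D3(BJ)/def2-SVP in the gas phase, unless something else is named, and a barrier is counted from the complex of the two partners. By bond order is meant the Wiberg bond order in the IAO basis, by charge the IAO charge. The atoms to look at are C6 and N2 on one side, N9 and C8 on the other: at 1% of the stretch of the path in which the bonds change the electronic energy at B3LYP-D3(BJ)/def2-SVP in the gas phase is 6.1 kcal/mol above the complex of the two partners, with C6-N2 at 2.50 Å (bond order 0.07), N9-C8 at 2.78 Å (0.04).

Where does the transition state lie? The transition state comes at 19% of the stretch of the path in which the bonds change. Judged by how far the bond changes have come at the transition state, 18% on average (under 40% early, over 60% late), the transition state is early; the per cent of the stretch says where it lies on the way, which is another measure. For the climb to this saddle point the calculation finds a barrier in electronic energy above the complex of the two partners at B3LYP-D3(BJ)/def2-SVP in the gas phase that comes to 8.6 kcal/mol. Right beside it stands a barrier in electronic energy above the complex of the two partners at ωB97M-V/def2-TZVP//B3LYP-D3(BJ)/def2-SVP in the gas phase that comes to 11.1 kcal/mol.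

Do C6-N2 and N9-C8 change together or one after the other? Along the path C6-N2 changes before N9-C8. C6-N2 is half changed at 30% of the stretch of the path in which the bonds change, and N9-C8 is half changed at 73% of that stretch. The path runs in two stages through a single transition state, with no minimum between them.

C6-N2 and N9-C8 are again the bonds to read: at 49% of the stretch of the path in which the bonds change the electronic energy at B3LYP-D3(BJ)/def2-SVP in the gas phase is 10.7 kcal/mol below the complex of the two partners, with C6-N2 at 1.46 Å (bond order 0.97), N9-C8 at 2.40 Å (0.27). The point at 49% of that stretch is not the path's end: its energy stands 35.7 kcal/mol above the minimum at the product end of the path. The step as a whole comes with a reaction energy of -46.4 kcal/mol in electronic energy between the minima at the two ends of the path at B3LYP-D3(BJ)/def2-SVP in the gas phase.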